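`C/[N:6]=[C:2](\c1ccc(F)cc1)[O:4][C:8](C)=O`

Start with the bonds that have to be made and broken, N6-C8 and O4-C8: which is which? Here is the reaction as drawn: `C/[N:6]=[C:2](\c1ccc(F)cc1)[O:4][C:8](C)=O>>C[N:6]([C:2](c1ccc(F)cc1)=[O:4])[C:8](C)=O`. As drawn, from left to right, this step is a Mumm rearrangement.

Now read the reactant with me. What is it? An open chain built around a double bond between C2 and N6. You find three things on C2: that double bond to N6, a single bond to O4, and a phenyl ring carrying fluorine at the ring position opposite C2. N6 bears a methyl group besides its double bond. O4 is the bridge that joins C2 to C8. And what is C8? It is the carbonyl carbon of an acetyl group, with its own doubly bonded oxygen and its own methyl group. So in the reactant the acetyl group stands on oxygen, and the nitrogen has no bond to it.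

Where does that acetyl group end up? Both sides hold the same atoms, so one molecule goes in and one molecule comes out. In the product C8 is bonded to N6, so N6-C8 forms and O4-C8 breaks. Two further bonds change their order: C2-O4 rises to a double bond, and C2-N6 drops to a single bond. What is new in the product, then? N6 now bears three single bonds, to its methyl group, to C2 and to C8, and O4 is the carbonyl oxygen on C2. That makes the product an imide, with two carbonyl groups on one nitrogen. The fluorophenyl ring stays on C2 throughout.

Both barriers are electronic energies in the gas phase, counted from the reactant at its lowest located minimum, on geometries from B3LYP-D3(BJ)/def2-SVP. 17.1 kcal/mol at B3LYP-D3(BJ)/def2-SVP, 17.7 kcal/mol at B3LYP-D3(BJ)/def2-TZVP: this step's barrier moves by +0.6 kcal/mol between the two. Of its class 110 steps are computed alike: for them that move has a median of -0.1 kcal/mol, and eight of ten lie between -0.6 kcal/mol and +0.5 kcal/mol: this step lies over the upper end of that span. A small median move, -0.1 kcal/mol: what counts on a next step of this class computed alike is the allowance, 0.6 kcal/mol around the barrier at B3LYP-D3(BJ)/def2-SVP with the median added: it held in eight of ten or more of these steps. This step's own sum, 17.0 kcal/mol, misses its barrier at B3LYP-D3(BJ)/def2-TZVP by 0.7 kcal/mol: more than the allowance; with nothing added the two barriers lie 0.6 kcal/mol apart; this step is one of the 110 steps counted.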